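`C[N+:6](=[CH2:4])[CH-:3]/[CH:2]=[C:5](/c1ccc([N+](=O)[O-])cc1)[CH3:1]`

A: Start with the groups. N6 carries the formal positive charge, a methyl group and the methylene carbon C4, and it is also bonded to C3, which carries the formal negative charge. From C3 the chain runs through C2 to C5, and C5 bears a nitrophenyl ring and the methyl carbon C1.

B: Where does the hydrogen start, and where does it end?

A: H1 sits on C1 and ends on C4. The step as drawn is `C[N+:6](=[CH2:4])[CH-:3]/[CH:2]=[C:5](/c1ccc([N+](=O)[O-])cc1)[CH3:1]>>C[N:6]([CH3:4])/[CH:3]=[CH:2]\[C:5](c1ccc([N+](=O)[O-])cc1)=[CH2:1]`

B: Name it.

A: As drawn, from left to right, this step is a [1,6] shift of hydrogen from a methyl group, cis to the dipole on the far carbon of the vinyl group, to the methylene end of a vinyl azomethine ylide, giving an N-methyl-1-aminodiene.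

B: Which bonds must change?

A: The H1-C1 bond breaks and the H1-C4 bond forms. In the same step C1-C5 rises to a double bond, C2-C3 rises to a double bond, C5-C2 drops to a single bond and N6-C4 drops to a single bond. The product has two methyl groups on a neutral nitrogen, and C1 is now a methylene end.

B: How high is the saddle point, how far does that number differ from level to level, and how much energy separates the two ends?

A: The saddle point and the minima on both sides were optimised at B3LYP-D3(BJ)/def2-SVP, and every other level is a single point on those geometries. Here the level is B3LYP-D3(BJ)/def2-SVP in the gas phase, energies are told in electronic energy and a barrier is measured from the minimum at the reactant end of the path, save where something else is named.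

B: Begin with the barrier at the level of the geometries.

A: The calculation has a barrier of 3.7 kcal/mol at B3LYP-D3(BJ)/def2-SVP in the gas phase, in electronic energy, above the minimum at the reactant end of the path.

B: Change the basis set alone. What stands there?

A: That single point carries a barrier of 3.9 kcal/mol at B3LYP-D3(BJ)/6-31G(d)//B3LYP-D3(BJ)/def2-SVP in the gas phase, in electronic energy, above the minimum at the reactant end of the path.

B: Now a second functional on the original basis set.

A: Its single point comes to a barrier of 2.2 kcal/mol at PBE0-D3(BJ)/def2-SVP//B3LYP-D3(BJ)/def2-SVP in the gas phase, in electronic energy, above the minimum at the reactant end of the path.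

B: And a third, one basis set after another?

A: The series opens with a barrier of 2.9 kcal/mol at ωB97X-D/def2-SVP//B3LYP-D3(BJ)/def2-SVP in the gas phase, in electronic energy, above the minimum at the reactant end of the path. Next comes a barrier of 4.3 kcal/mol at ωB97X-D/6-311+G(d,p)//B3LYP-D3(BJ)/def2-SVP in the gas phase, in electronic energy, above the minimum at the reactant end of the path. The series closes with a barrier of 4.7 kcal/mol at ωB97X-D/def2-TZVP//B3LYP-D3(BJ)/def2-SVP in the gas phase, in electronic energy, above the minimum at the reactant end of the path.

B: Now the reaction energies, in the same order.

A: The calculation starts from a reaction energy of -18.8 kcal/mol at B3LYP-D3(BJ)/def2-SVP in the gas phase, in electronic energy, between the minima at the two ends of the path. The changed basis set brings a reaction energy of -20.0 kcal/mol at B3LYP-D3(BJ)/6-31G(d)//B3LYP-D3(BJ)/def2-SVP in the gas phase, in electronic energy, between the minima at the two ends of the path. The second functional brings a reaction energy of -18.9 kcal/mol at PBE0-D3(BJ)/def2-SVP//B3LYP-D3(BJ)/def2-SVP in the gas phase, in electronic energy, between the minima at the two ends of the path. The third series opens with a reaction energy of -23.8 kcal/mol at ωB97X-D/def2-SVP//B3LYP-D3(BJ)/def2-SVP in the gas phase, in electronic energy, between the minima at the two ends of the path. It continues with a reaction energy of -23.8 kcal/mol at ωB97X-D/6-311+G(d,p)//B3LYP-D3(BJ)/def2-SVP in the gas phase, in electronic energy, between the minima at the two ends of the path. It closes with a reaction energy of -23.5 kcal/mol at ωB97X-D/def2-TZVP//B3LYP-D3(BJ)/def2-SVP in the gas phase, in electronic energy, between the minima at the two ends of the path.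

B: Set each barrier against the level of the geometries. What does the change of basis set do?

A: In electronic energy in the gas phase, the change from B3LYP-D3(BJ)/def2-SVP to B3LYP-D3(BJ)/6-31G(d)//B3LYP-D3(BJ)/def2-SVP moves the barrier, counted from the minimum at the reactant end of the path, by 0.2 kcal/mol: the two values count as about the same.

B: The second functional?

A: In electronic energy in the gas phase, the change from B3LYP-D3(BJ)/def2-SVP to PBE0-D3(BJ)/def2-SVP//B3LYP-D3(BJ)/def2-SVP lowers the barrier, counted from the minimum at the reactant end of the path, by 1.5 kcal/mol.

B: The third series, from its opening level?

A: In electronic energy in the gas phase, the change from B3LYP-D3(BJ)/def2-SVP to ωB97X-D/def2-SVP//B3LYP-D3(BJ)/def2-SVP moves the barrier, counted from the minimum at the reactant end of the path, by 0.8 kcal/mol: the two values count as about the same.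

B: The next one?

A: In electronic energy in the gas phase, the change from B3LYP-D3(BJ)/def2-SVP to ωB97X-D/6-311+G(d,p)//B3LYP-D3(BJ)/def2-SVP moves the barrier, counted from the minimum at the reactant end of the path, by 0.6 kcal/mol: the two values count as about the same.

B: And the closing one?

A: In electronic energy in the gas phase, the change from B3LYP-D3(BJ)/def2-SVP to ωB97X-D/def2-TZVP//B3LYP-D3(BJ)/def2-SVP moves the barrier, counted from the minimum at the reactant end of the path, by 1.0 kcal/mol: the two values count as about the same.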